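I start with what is drawn: `C/[CH:2]=[CH:9]\[CH2:8][O:4]/[CH:6]=[CH:5]/c1ccoc1`. An ether oxygen, O4, sits in the middle of the chain. On one side it is bonded to the methylene carbon C8, which is joined to C9. C9 has a double bond to C2, and C2 bears a methyl group. On the other side O4 is bonded to C6. C6 has a double bond to C5, and C5 bears a furyl ring. So I have two alkenes joined through a chain of two atoms, C8 and O4.

Now the product: `C[C@H:2]([CH:9]=[CH2:8])[C@@H:5](c1ccoc1)[CH:6]=[O:4]`. I go through the bonds one by one. C5-C2 forms. O4-C8 breaks. C6-O4 rises to a double bond, and that gives the aldehyde. C8-C9 rises to a double bond, and that gives the vinyl end. C5-C6 drops to a single bond. C9-C2 drops to a single bond. C2 and C5 both become stereocentres, one with the methyl group, the other with the furyl ring.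

At the saddle point the reacting atoms form a ring of six atoms, and its shape is a chair. I commit to that path.

How high is the climb, and how does the number differ with the level that is asked? Before any energy I fix the convention: barriers are counted from the reactant at its lowest located minimum; unless something else is named they are given in electronic energy, in the gas phase, at B3LYP-D3(BJ)/def2-SVP.

For the geometry's own level the calculation finds a barrier of 25.3 kcal/mol in electronic energy above the reactant at its lowest located minimum at B3LYP-D3(BJ)/def2-SVP in the gas phase. The step comes with a -12.1 kcal/mol reaction energy in electronic energy between the separate, relaxed molecules of the two sides at B3LYP-D3(BJ)/def2-SVP in the gas phase.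

Next I take the other levels by their names. I begin with B3LYP-D3(BJ)/6-31G(d): in electronic energy in the gas phase, the change from B3LYP-D3(BJ)/def2-SVP to B3LYP-D3(BJ)/6-31G(d)//B3LYP-D3(BJ)/def2-SVP lowers the barrier, counted from the reactant at its lowest located minimum, by 1.6 kcal/mol. Then comes PBE0-D3(BJ)/def2-SVP: in electronic energy in the gas phase, the change from B3LYP-D3(BJ)/def2-SVP to PBE0-D3(BJ)/def2-SVP//B3LYP-D3(BJ)/def2-SVP raises the barrier, counted from the reactant at its lowest located minimum, by 3.7 kcal/mol.

Three levels remain, and I take them one at a time. What does each do to this barrier? I begin with ωB97X-D/def2-SVP: in electronic energy in the gas phase, the change from B3LYP-D3(BJ)/def2-SVP to ωB97X-D/def2-SVP//B3LYP-D3(BJ)/def2-SVP raises the barrier, counted from the reactant at its lowest located minimum, by 7.5 kcal/mol. For the second of the three, in electronic energy in the gas phase, the change from B3LYP-D3(BJ)/def2-SVP to ωB97X-D/6-311+G(d,p)//B3LYP-D3(BJ)/def2-SVP raises the barrier, counted from the reactant at its lowest located minimum, by 4.9 kcal/mol. For the third, in electronic energy in the gas phase, the change from B3LYP-D3(BJ)/def2-SVP to ωB97X-D/def2-TZVP//B3LYP-D3(BJ)/def2-SVP raises the barrier, counted from the reactant at its lowest located minimum, by 6.5 kcal/mol.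

I want all six barriers side by side: with the saddle point and the minima on both sides kept as optimised at B3LYP-D3(BJ)/def2-SVP, the barrier in electronic energy above the reactant at its lowest located minimum in the gas phase comes to 25.3 kcal/mol at B3LYP-D3(BJ)/def2-SVP, 23.6 kcal/mol at B3LYP-D3(BJ)/6-31G(d), 28.9 kcal/mol at PBE0-D3(BJ)/def2-SVP, 30.2 kcal/mol at ωB97X-D/6-311+G(d,p), 32.8 kcal/mol at ωB97X-D/def2-SVP and 31.8 kcal/mol at ωB97X-D/def2-TZVP.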